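`CO[C@H:4]1[CH:3]=[C:2](C2CC2)[C:5]1=O>>CO/[CH:4]=[CH:3]\[C:2](C1CC1)=[C:5]=O`

`CO[C@H:4]1[CH:3]=[C:2](C=O)[C:5]1=O>>CO/[CH:4]=[CH:3]\[C:2](C=O)=[C:5]=O`

Each of the two reactions drawn here, read from left to right, is an electrocyclic ring opening of a cyclobutenone to a vinylketene.

What stays the same in both reactions: the reactant is a cyclobutenone, a four-membered carbon ring with a methoxy group on one ring carbon. Going round the ring, C5 is the carbonyl carbon, C2 and C3 share the ring double bond, and C4 is a stereocentre carrying the methoxy group and one hydrogen. C5 and C4 are bonded to each other, which closes the ring. C5-C4 breaks and the ring opens. No bond forms between atoms that were apart. C3-C4 rises to a double bond, C2-C3 drops to a single bond, and C5-C2 rises to a double bond. Each product is an open chain: the methoxy group on C4, then C3, then C2, then the ketene carbon C5 with its oxygen. The one group that is changed stands on C2: a cyclopropyl ring in the cyclopropyl member, a formyl group in the formyl member. C2 is bonded to C5, an end of the bond that breaks, and C2 itself is no end of that bond. Each product keeps the group on C2: a cyclopropyl-bearing vinylketene from the cyclopropyl member, a formyl-bearing vinylketene from the formyl member.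

Each structure is optimised at B3LYP-D3(BJ)/def2-SVP, and the harmonic frequencies are computed on it at the same level; no lower barrier is named where the two lie within 1.0 kcal/mol; the zero of both barriers is the reactant at its lowest located minimum; every barrier below is computed at B3LYP-D3(BJ)/def2-SVP in the gas phase; zero-point-corrected means that the zero-point energy of the harmonic vibrations is added to the electronic energy.

The cyclopropyl member comes to a barrier of 32.9 kcal/mol in electronic energy, the formyl member to one of 28.5 kcal/mol; the gap is 4.4 kcal/mol, and the lower barrier is the formyl member's.

In the zero-point-corrected energy the calculation gives 31.4 kcal/mol for the cyclopropyl member and 26.9 kcal/mol for the formyl member: the two lie 4.5 kcal/mol apart, and the formyl member has the lower barrier.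

Going from electronic energy to the zero-point-corrected energy, the barrier of the cyclopropyl member moves by -1.5 kcal/mol, that of the formyl member by -1.6 kcal/mol; the gap, the formyl member's barrier less the cyclopropyl member's, goes from -4.4 kcal/mol to -4.5 kcal/mol: a move of 0.1 kcal/mol.

Across 350 counted pairs of 307 reactions in this class, 1.7 kcal/mol is the median size of a barrier's move and 0.1 kcal/mol that of a gap's; eight of ten gaps move by 0.2 kcal/mol or less; where the gap is called in electronic energy, in 237 pairs, the order holds in the zero-point-corrected energy in 230, turns in none and is too close to call in 7; the count holds this pair too.

When a further pair of the class is taken up, the gap in the zero-point-corrected energy is usually found within 0.2 kcal/mol of the gap in electronic energy; the barriers themselves move at least twice as far: 1.7 kcal/mol in the median against 0.1 kcal/mol; how true the harmonic treatment is lies outside these numbers.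

For this pair the gap's move is 0.1 kcal/mol: within the 0.2 kcal/mol of eight in ten; the order of the two holds, with the formyl member the lower in electronic energy as in the zero-point-corrected energy.

How often such an estimate holds was counted on some computed cases of the class; for further cases it may hold less often.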